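What can be read off the drawings before anything is computed? One molecule is `C[C:3](C)=[N+:2]=[N-:1]`. Its carbon C3 carries two methyl groups and is bound to N2, and N1 stands at the end of the chain with no group on it. The other molecule is `COC(=O)O[CH:4]=[C:8](C)C`. Here C4 carries one hydrogen and the oxygen of the carbonate group, and C8 carries two methyl groups. The two ends of the chain, C3 and N1, must each find a carbon of the double bond, and that can be done in two ways.

One pairing runs `C[C:3](C)=[N+:2]=[N-:1].COC(=O)O[CH:4]=[C:8](C)C>>COC(=O)O[CH:4]1[C:3](C)(C)[N:2]=[N:1][C:8]1(C)C`. C3-C4 forms, N1-C8 forms, and C4-C8 and N2-C3 each drop to a single bond. This is the methyl-bearing carbon at nitrogen path, and its product is `COC(=O)O[CH:4]1[C:3](C)(C)[N:2]=[N:1][C:8]1(C)C`, a ring of five atoms in which C3 and C8 each stand next to a nitrogen. The other pairing runs `C[C:3](C)=[N+:2]=[N-:1].COC(=O)O[CH:4]=[C:8](C)C>>COC(=O)O[C@H:4]1[N:1]=[N:2][C:3](C)(C)[C:8]1(C)C`. Now C3-C8 forms, N1-C4 forms, and C4-C8 and N2-C3 again each drop to a single bond. This is the methyl-bearing carbon at carbon path, and its product is `COC(=O)O[C@H]1N=NC(C)(C)C1(C)C`, a ring of five atoms in which the two carbons with methyl groups are bound to each other.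

What would one anticipate from these drawings alone? The forecaster reasoned that the carbonate oxygen on C4 would push density onto C8. It thought that this bias would pair C3 with C8 and N1 with C4. The forecaster judged that this bias would be small. It argued that the C3-C8 pairing would force the methyl groups of both partners face to face. The forecaster reasoned that this cost should outweigh the electronic bias. It thought that N1 would tolerate the methyl groups on C8 better than C3 would, because N1 has no substituents of its own. The forecaster expected that the path forming C3-C4 and N1-C8 would have the lower barrier. It also guessed a size for the gap.

Before any energy can be trusted, one has to know how it is counted: the setting, unless another is named: electronic energy, ωB97M-V/def2-TZVP//B3LYP-D3(BJ)/def2-SVP, the gas phase, with a barrier measured from the separated molecules. The blind forecast that the methyl-bearing carbon at nitrogen path would have the lower barrier holds: the barrier in electronic energy above the separated molecules at ωB97M-V/def2-TZVP//B3LYP-D3(BJ)/def2-SVP in the gas phase on the methyl-bearing carbon at carbon path, 17.7 kcal/mol, is higher than that on the methyl-bearing carbon at nitrogen path, 12.9 kcal/mol. On the size of the gap, the blind forecast of 4.0 kcal/mol for the gap by which the methyl-bearing carbon at nitrogen path would lie below the other, both barriers taken in electronic energy above the separated molecules at ωB97M-V/def2-TZVP//B3LYP-D3(BJ)/def2-SVP in the gas phase, came out 0.8 kcal/mol too small, which counts as a hit.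

What does the calculation conclude about the fork as a whole? The methyl-bearing carbon at nitrogen path is favoured over the methyl-bearing carbon at carbon path, of the paths computed. By its count, the barrier in electronic energy above the separated molecules at ωB97M-V/def2-TZVP//B3LYP-D3(BJ)/def2-SVP in the gas phase of the methyl-bearing carbon at carbon path lies 4.8 kcal/mol above that of the methyl-bearing carbon at nitrogen path.

A gap alone says nothing about the saddle points themselves, so what has to be known next is how far each has come. That question needs a yardstick: charges are IAO charges and bond orders are Wiberg bond orders in the IAO basis, at B3LYP-D3(BJ)/def2-SVP. Where along the path do the two saddle points stand? The optimised structures answer plainly: the transition state is early in both paths. Does one new bond run out in front of its partner on either path? C3-C4 and N1-C8 are about equally far along at the transition state of the methyl-bearing carbon at nitrogen path, and C3-C8 and N1-C4 are about equally far along at the transition state of the methyl-bearing carbon at carbon path. Do the two saddle points differ in their overall make-up? The two paths are about the same in the mean share of their change in bond order that the two forming bonds have made, the charge on C3, the charge on N1 and the synchronicity, all at the transition state.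

And what of C4 and C8, which that comparison leaves out: what charge does each carry? The calculation finds a charge of -0.01 e on C4 at the transition state of the methyl-bearing carbon at nitrogen path and a charge of 0.00 e on C8. On the other path the optimised structure has a charge of -0.02 e on C8 at the transition state of the methyl-bearing carbon at carbon path and a charge of 0.01 e on C4.

The two rings still have to be asked about: what is the energy change from the separated molecules to each product? In the calculation, the reaction energy in electronic energy between the separate, relaxed molecules of the two sides at ωB97M-V/def2-TZVP//B3LYP-D3(BJ)/def2-SVP in the gas phase on the methyl-bearing carbon at nitrogen path, -43.8 kcal/mol, is lower than that on the methyl-bearing carbon at carbon path, -40.1 kcal/mol.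

One last question for a sceptic remains: how much do the barriers hang on the method that supplies the energies? Here the calculation has it that the barrier in electronic energy above the separated molecules at B3LYP-D3(BJ)/def2-SVP in the gas phase on the methyl-bearing carbon at nitrogen path, 9.4 kcal/mol, is lower than that on the methyl-bearing carbon at carbon path, 14.4 kcal/mol.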